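`N#Cc1cccc([C:5]#[N+:3][O-:6])c1.C[C:9]1=[CH:8]C1`

In the drawing, a benzene ring sits on C5 and a methyl group sits on C9: `N#Cc1cccc([C:5]#[N+:3][O-:6])c1.C[C:9]1=[CH:8]C1>>C[C@@:9]12C[C@@H:8]1[C:5](c1cccc(C#N)c1)=[N:3][O:6]2`. The step drawn here, read from left to right, is a 1,3-dipolar cycloaddition of a nitrile oxide to an alkene.

What are the two molecules? One is a benzene ring with two substituents in a meta relation: a cyano group and the chain of C5, N3 and O6. C5 is bonded to a ring carbon and triply bonded to N3, N3 carries a formal plus charge, and O6 carries a formal minus charge. The other molecule is a three-membered carbon ring with a double bond, C8-C9, and a methylene carbon bonded to both of these atoms. C9 bears the methyl group and C8 bears one hydrogen.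

Which bonds change? C5-C8 forms and O6-C9 forms. C5-N3 drops to a double bond, and C8-C9 drops to a single bond. The product carries no formal charge on N3 or O6.

Which end meets which? O6 is bonded to C9, the carbon with the methyl group, and C5 to C8, the carbon with the hydrogen. C9 in the product holds O6, C8, the methylene carbon and the methyl group. C8 and C9 are both drawn as stereocentres.

What shape do the reacting atoms take? At the saddle point, they form a ring of five atoms.

No structure was relaxed in a solvent model: each such model acts on the gas-phase geometries as they are; barriers are told in electronic energy, at B3LYP-D3(BJ)/def2-SVP; the zero of every barrier is the separated molecules. This step's barrier is 5.2 kcal/mol in the gas phase and 6.1 kcal/mol in a conductor-like polarizable continuum model of toluene: a change of +0.9 kcal/mol. With 1,540 steps of this class counted, the barrier shifts by a median of +0.9 kcal/mol, in eight of ten steps by +0.5 kcal/mol to +1.5 kcal/mol; this step belongs to those counted and lies within that span. When a further step of the class is taken up, add 0.9 kcal/mol to its barrier in the gas phase to estimate the one in the conductor-like model of toluene, plus or minus 0.6 kcal/mol, the span's greatest distance from the median; the margin tells how well the one medium's barrier can stand in for the other's, nothing on the continuum model's accuracy; with 0.6 kcal/mol of margin on 0.9 kcal/mol, eight cases of ten share the sign of the shift, while its size runs from +0.5 kcal/mol to +1.5 kcal/mol. For the step at hand, 5.2 kcal/mol plus 0.9 kcal/mol gives 6.1 kcal/mol, the very value computed in the conductor-like model of toluene, to the tenth; with nothing added the gap would be 0.9 kcal/mol.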